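A: Start from the drawing: `CC[c:3]1cc[c:6]([O:8][CH2:1]/[CH:9]=[CH:5]/C)[cH:7][cH:2]1>>CC[C:3]1=[CH:2][C@H:7]([C@H:5](C)[CH:9]=[CH2:1])[C:6](=[O:8])C=C1`. C5 carries a methyl group, C3 carries an ethyl group, and O8 ties C1 to C6 of the ring. C7, the ring carbon next to C6, carries only hydrogen.

B: And the bonds that must change?

A: C7-C5 forms and O8-C1 breaks. C6-O8 rises to a double bond, C1-C9 rises to a double bond and C9-C5 drops to a single bond. O8, C1, C9, C5, C7 and C6 make up the six-membered ring in which the bonds form and break; at the saddle point, that ring is a boat. The step drawn here, read from left to right, is a Claisen-type [3,3]-sigmatropic rearrangement of an allyl vinyl or allyl aryl ether, sulfide or amine.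

B: What should one expect from these structures?

A: The forecaster reasoned that O8-C1 would change earlier than C7-C5. The forecaster argued that breaking the bond to oxygen would cost less than disrupting the ring. The forecaster reasoned that disrupting the ring would raise the barrier. The product should be less stable than the ether, and the forecaster judged the transition state to be central. The forecaster pictured one transition state and a single continuous stage.

B: Which conventions apply?

A: For the energies, unless something else is named, barriers are counted from the minimum at the reactant end of the path and given in electronic energy, in the gas phase, at B3LYP-D3(BJ)/def2-SVP. For the bonds, the bond orders are of Wiberg's kind, in the IAO basis.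

B: Then take C7-C5 and O8-C1 on the climb: where do they stand?

A: Once 25% of the stretch of the path in which the bonds change lies behind, the electronic energy at B3LYP-D3(BJ)/def2-SVP in the gas phase has come to 28.1 kcal/mol above the minimum at the reactant end of the path; C7-C5 measures 2.63 Å (bond order 0.08), O8-C1 measures 1.88 Å (0.58).

B: Where does the transition state lie?

A: The transition state is reached at 57% of the stretch of the path in which the bonds change.

B: How high does it stand?

A: The calculation gives a barrier of 42.8 kcal/mol in electronic energy above the minimum at the reactant end of the path at ωB97M-V/def2-TZVP//B3LYP-D3(BJ)/def2-SVP in the gas phase. The path itself has a barrier of 35.7 kcal/mol in electronic energy above the minimum at the reactant end of the path at B3LYP-D3(BJ)/def2-SVP in the gas phase. The blind forecast of 36.0 kcal/mol for the barrier in electronic energy above the minimum at the reactant end of the path at B3LYP-D3(BJ)/def2-SVP in the gas phase came out 0.3 kcal/mol too high, which counts as a hit.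

B: Do C7-C5 and O8-C1 change together or one after the other?

A: The blind forecast that O8-C1 would change before C7-C5 along the path holds: along the path C7-C5 lags behind O8-C1. O8-C1 is half changed at 32% of the stretch of the path in which the bonds change. C7-C5 is half changed at 68% of that stretch.

B: How far have the bond changes come at the transition state?

A: The blind forecast that the transition state would be central holds: judged by how far the bond changes have come at the transition state, 58% on average (under 40% early, over 60% late), the transition state is central; the per cent of the stretch says where it lies on the way, which is another measure.

B: And does the change of the bonds break into stages?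

A: The blind forecast that the path would run in one stage holds: along the path the bonds change in one stage.

B: Where do C7-C5 and O8-C1 stand beyond the saddle point?

A: Once 74% of the stretch of the path in which the bonds change lies behind, the electronic energy at B3LYP-D3(BJ)/def2-SVP in the gas phase has come to 33.7 kcal/mol above the minimum at the reactant end of the path; C7-C5 measures 2.06 Å (bond order 0.56), O8-C1 measures 2.49 Å (0.08). At 74% of that stretch the path is not yet at its end: the energy there lies 20.8 kcal/mol above the minimum at the product end of the path. The step has a reaction energy of 12.9 kcal/mol in electronic energy between the minima at the two ends of the path at B3LYP-D3(BJ)/def2-SVP in the gas phase.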